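`c1cc(CN2C[C@@H:4]([C:6]([NH:5][c:2]3c(ccc[n:8]3)F)=[O:7])[O:1]c3c2cccc3)ccc1-n1cccn1`

Nothing forms or breaks in this step: every bond, every ring and the stereocentre at C4 stay the same on both sides, and only the arrangement in space moves. Here is the molecule: `c1cc(CN2C[C@@H:4]([C:6]([NH:5][c:2]3c(ccc[n:8]3)F)=[O:7])[O:1]c3c2cccc3)ccc1-n1cccn1`.

The motion is a rotation around the carbon-nitrogen bond in an N-aryl amide. Let me read off what sits around that axis. C6 carries the carbonyl oxygen O7 and is bonded to C4. C4 belongs to a ring fused to a benzene ring, and it sits directly beside the ring oxygen O1. The nitrogen of that same ring carries a benzyl group, with a pyrazole attached at the para position of its benzene ring. On the other side of the axis, N5 carries H5 and C2. C2 belongs to a pyridine ring, with the ring nitrogen N8 on one flank and a fluorine-bearing carbon on the other. Behind both geometries and energies stands OrbMol v2, a neural network potential.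

The drawing leaves several things open. Which group faces O7 at each end of the step? Which way do C2 and H5 pass the carbonyl on the way over? How far does C6-N5 stretch, and does C6-C4 respond? Does N5 keep its shape at the saddle point? How far apart do H5 and O1 sit as the amide turns? Does the pyridine ring stay still during all this? And what does the crossing cost?

At the start C2 stands on the side of O7, and at the end H5 does. The torsion O7-C6-N5-H5 is about 170° at the start, 131° in the transition structure and about 15° at the end. At the saddle point the torsion O7-C6-N5-C2 comes to -97°; it is about 5° at the start and about -150° at the end. At the transition state C2 and H5 straddle the carbonyl plane and lean away from O7.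

Now for the bonds and the atoms around them. C6-N5 runs from 1.37 Å at the start to 1.44 Å in the transition state and to 1.37 Å at the end. C6-C4 comes to 1.53 Å in the transition state, against 1.54 Å at the start and 1.53 Å at the end. The total of the bond angles around N5 reads about 340° in the transition structure, against 358° at the start and 358° at the end.

Next, the contact across to the fused ring system. H5···O1 stands at 2.7 Å at the saddle point, against 2.2 Å at the start and 3.8 Å at the end.

The pyridine ring gets its answer too. The group joined through N5-C2 turns as well: at the saddle point the tilt about N5-C2, counted from flat, comes to about 15°; it is about 40° at the start and about 35° at the end.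

OrbMol v2 was trained to match ωB97M-V/def2-TZVPD. That leaves the energy profile to read off. Energies are gas-phase electronic energy, measured from the first minimum. The path climbs to a saddle point 12.4 kcal/mol above the start. The path began from one initial conformer. The step ends 3.8 kcal/mol above its start, which leaves 8.6 kcal/mol for the reverse step. Only one of the two ways over the top was followed.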